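We start at the bonds in `CC[C@H](C)[C:6](C[C@H]1C2=COC(C)=CC2=CC(=O)[C@]1(C)O)=[O:3].[IrH+:7]<-1<-2<-3<-4<-5([N:4](CC[NH2:5]5)S(=O)(=O)c5ccc(C)cc5)<-[cH]5[cH]4[cH]1[cH-]3[cH]25>>CC[C@H](C)[C@@H:6](C[C@H]1C2=COC(C)=CC2=CC(=O)[C@]1(C)O)[OH:3].[Ir+:7]1<-2<-3<-4<-5([N:4](CC[NH:5]1)S(=O)(c1ccc(cc1)C)=O)<-[cH]1[cH]5[cH]4[cH-]2[cH]13`: in the drawing C6-H7 and O3-H5 form, and Ir7-H7 and N5-H5 break. The drawing shows a transfer of two hydrogens, one from iridium and one from nitrogen, to a carbonyl group. On the board, Ir7 carries H7, N4 carries the tosyl group and N5 carries H5, while C6 is the ketone carbon, bonded to O3, a secondary butyl group and a methylene. The geometries and energies rest on OrbMol v2 (a neural network potential). At the start Ir7 carries cyclopentadienyl and a tosylated ethylenediamine, and the charges drawn on the metal and on its ring cancel, and the complex is neutral. This is one step of the cycle, from a complex treated as formed. The two molecules lie together as one complex at the start and at the end.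

The forecaster had the drawing, the kind of step, the method and a note on the starting form, and no number. The forecaster took H7 as fairly hydridic, since the ring anion and N4 both donated to iridium, while the sulfonyl group drew density off N4 and left H5 on N5 moderately acidic. From this it reasoned that a concerted outer-sphere passage was in play, with H7 going to C6 and H5 going to O3, the proton lagging behind the hydride. The forecaster judged the ketone unactivated and aliphatic, its C6 less electrophilic than an aryl ketone's (a mistake, since conjugation usually makes an aryl ketone the less electrophilic one) and somewhat crowded between the branched butyl group and the methylene. The forecaster pictured the starting minimum as a hydrogen-bonded complex, which lifted the barrier a little against separated partners, and judged that the concerted proton transfer limited charge separation at the saddle. For the energy change, the forecaster reasoned that a carbon-oxygen pi bond was traded for carbon-hydrogen and oxygen-hydrogen bonds, that the metal lost its hydride and amine proton, and that the amido product gained some relief from nitrogen pi donation, leaving the step almost balanced and a little uphill. It expected such a step to have a mid-to-late saddle, with the hydride well on its way to C6 and only modestly stretched from iridium.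

Now the calculation. OrbMol v2 aims to copy ωB97M-V/def2-TZVPD, and a small network trained at that level on similar steps corrected the electronic energies. Zero-point energy is not part of the electronic energies, and a hydrogen moves in this step. Gas-phase electronic energy is meant, measured from the first minimum. We read off a climb of 28.3 kcal/mol to the saddle point. The barrier starts from one arrangement and conformer of the partners, and a lower one may exist. The forecast of 12.0 kcal/mol for the barrier came out 16.3 kcal/mol too low. The step ends 9.7 kcal/mol above its start, which gives 18.6 kcal/mol for the reverse step. The forecast of 3.0 kcal/mol for the end minus the start proved 6.7 kcal/mol too low.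

How far has the hydride travelled at the top? In the first minimum Ir7-H7 is 1.60 Å, at the transition state 1.95 Å. The guess for Ir7-H7 in the transition state, 1.73 Å, lay 0.22 Å too short. At the transition state C6-H7 is 1.23 Å, in the second minimum 1.10 Å. For C6-H7 in the transition structure the forecast was 1.50 Å, 0.27 Å too long. At the transition state the hydride lies nearer to carbon than to the metal but still bridges both, and the proton is on the move. We follow the proton next. In the first minimum N5-H5 is 1.02 Å, at the saddle point 1.19 Å. No length is given for O3-H5 in the transition structure, where the method is less sure. In the second minimum O3-H5 comes to 0.97 Å. We write the ketone and the metal beside these. In the first minimum O3-C6 is 1.22 Å, at the saddle point 1.34 Å, in the second minimum 1.43 Å. At the transition state Ir7-N5 measures 2.08 Å; it is 2.14 Å in the first minimum and 1.94 Å in the second minimum. Ir7-N4 reads 2.07 Å at the saddle point, against 2.09 Å in the first minimum and 2.01 Å in the second minimum. The angle Ir7-H7-C6 measures 153° at the saddle, and at the saddle point the angle N5-H5-O3 comes to 168°.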